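Look at this step, `COc1ccc([S@:3](=O)[O:9][C:6](C)(C)[C:8]#[CH:7])cc1>>COc1ccc([S:3](=O)([CH:7]=[C:8]=[C:6](C)C)=[O:9])cc1`: C7-S3 forms and C6-O9 breaks, and you can read both straight off the drawing. What else does the drawing show you? C8-C6 rises to a double bond, O9-S3 rises to a double bond as well, C7-C8 drops from a triple to a double bond, and O9 stays on sulfur throughout. At the transition state, the reacting atoms form a ring of five atoms.

Now the one change. The reactant `[CH:7]#[C:8][C:6](C)(C)[O:9][S@@:3](=O)c1ccc(OC)cc1` carries a 4-methoxyphenyl group on S3; the second reactant, `[CH:7]#[C:8][C:6](C)(C)[O:9][S@:3](=O)C1CCC1`, carries a cyclobutyl group there, and nothing else differs. Where does that group sit? Directly on S3, an atom that takes on a new bond in this step. That leaves you with two questions: what happens to the barrier, and what happens to each bond at the transition state?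

Begin with the energy. The setting, unless another is named: electronic energy, ωB97M-V/def2-TZVP//B3LYP-D3(BJ)/def2-SVP, the gas phase, with a barrier measured from the reactant at its lowest located minimum. How high is the barrier with each group? Going from the cyclobutyl member to the 4-methoxyphenyl member lowers the barrier in electronic energy above the reactant at its lowest located minimum at ωB97M-V/def2-TZVP//B3LYP-D3(BJ)/def2-SVP in the gas phase by 4.6 kcal/mol, from 31.0 kcal/mol to 26.4 kcal/mol.

Now to the transition states. By bond order is meant the Wiberg bond order in the IAO basis, at B3LYP-D3(BJ)/def2-SVP. With the group on S3, the bond to ask about is C7-S3, which forms at that very atom. How far has it come? The share of its change in bond order that C7-S3 has made at the transition state of the cyclobutyl member, 36%, is smaller than that at the transition state of the 4-methoxyphenyl member, 69%. Next comes C6-O9, one atom away from S3 across O9. And how far has that one come? The share of its change in bond order that C6-O9 has made at the transition state of the 4-methoxyphenyl member, 25%, is smaller than that at the transition state of the cyclobutyl member, 54%. Now read each member on its own: at the transition state of the cyclobutyl member, C7-S3 is less advanced than C6-O9, and at the transition state of the 4-methoxyphenyl member, C6-O9 is less advanced than C7-S3.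

What about the mean of the two bonds? The mean share of their change in bond order that the two forming and breaking bonds have made at the transition state of the cyclobutyl member, 45%, and that at the transition state of the 4-methoxyphenyl member, 47%, are about the same. How evenly do they change? The synchronicity at the transition state of the cyclobutyl member, 0.80, is larger than that at the transition state of the 4-methoxyphenyl member, 0.54. Where along the path do the transition states stand? The transition state is central in both members. And where does the step end? The reaction energy in electronic energy between the reactant and the product, each at its lowest located minimum at ωB97M-V/def2-TZVP//B3LYP-D3(BJ)/def2-SVP in the gas phase for the cyclobutyl member, -13.4 kcal/mol, and that for the 4-methoxyphenyl member, -14.1 kcal/mol, are about the same.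

Take the two barriers once again, now at the level of the geometries: the barrier in electronic energy above the reactant at its lowest located minimum at B3LYP-D3(BJ)/def2-SVP in the gas phase for the cyclobutyl member, 30.2 kcal/mol, and that for the 4-methoxyphenyl member, 29.7 kcal/mol, are about the same. Does the share of C7-S3 go along with the barrier in this pair? In this pair the lower barrier in electronic energy above the reactant at its lowest located minimum at ωB97M-V/def2-TZVP//B3LYP-D3(BJ)/def2-SVP in the gas phase goes with the larger share of its change in bond order that C7-S3 has made at the transition state.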